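`[RhH:5]<-1(<-[C-]#[O+])(<-[CH2:2]=[CH:4]1[C@]1(C(=CC(=O)S1)O)C)(<-[C-:3]#[O+])<-[P](C1CCCCC1)(C1CCCCC1)C1CCCCC1>>[Rh:5](<-[C-:3]#[O+])(<-[P](C1CCCCC1)(C1CCCCC1)C1CCCCC1)([C@H:4]([CH3:2])[C@@]1(SC(=O)C=C1O)C)<-[C-]#[O+]`

Start at the far end of the drawing, in the ring. A sulfur atom sits beside a ring carbonyl, a ring alkene carries a hydroxyl group, and a quaternary carbon holds a methyl group. From that quaternary carbon a vinyl arm reaches out, and its carbons C4 and C2 lie side-on against Rh5. H5 sits directly on the metal. The ligands on Rh5 at the start include tricyclohexylphosphine and two carbon monoxide ligands. C3 is the labelled carbon of one of those carbonyl ligands, and it stays on Rh5 throughout.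

The neural network potential OrbMol v2 supplied structures and energies. Now to what actually happens in the drawing.

The step is a hydride shift from rhodium to the end carbon of a bound alkene. In the drawing C2-H5 forms while Rh5-H5 and Rh5-C2 break. C4 stays on the metal, now as an alkyl carbon with C2 as a methyl group on it, and C4 becomes a stereocentre. The ring takes no part in any of the bond changes.

The drawing leaves a few things open. How does the arm face the hydrogen before the shift? How far has H5 travelled at the top, and how much of the metal's hold on C2 remains there? What happens to the bond inside the arm? And what does the whole step cost?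

The alkene starts turned across the bond from Rh5 to H5 and must line up on the way. At the outset Rh5-H5 is 1.55 Å, at the top 1.61 Å. C2-H5 is 1.62 Å at the top and 1.09 Å at the finish. Rh5-C2 is 2.22 Å at the top, and Rh5-C4 comes to 2.12 Å at the top. The angle C4-Rh5-H5 measures 75° at the top, and the angle Rh5-H5-C2 measures 87° at the top. C4-C2 is 1.40 Å at the outset, 1.44 Å at the top and 1.53 Å at the finish. Over on the carbonyl side, Rh5-C3 is 1.93 Å at the outset, 1.95 Å at the top and 1.88 Å at the finish.

OrbMol v2 aims to copy ωB97M-V/def2-TZVPD; a small network trained at this level on similar steps corrected the electronic energies. With that in hand, on to the energies.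

Gas-phase electronic energy is meant, counted from the first minimum. The path from there to the top crosses a barrier that comes to 15.4 kcal/mol.

One starting conformer underlies the barrier. One arrangement of the ligands was computed. Counted from the start, the final form is 4.9 kcal/mol lower. One note to keep beside these figures: the electronic energies include no zero-point energy, while a hydrogen moves in this step.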